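Which bonds change in the step `CCc1cccc([C:5]#[N+:4][S-:3])c1.Br[C:1]#[CH:8]>>CCc1cccc(-[c:5]2[n:4][s:3][cH:8][c:1]2Br)c1`, and what barrier does the calculation give for it? On the reacting carbon C5 of `CCc1cccc([C:5]#[N+:4][S-:3])c1` sits a benzene ring, which carries an ethyl group meta to C5; C5 is triply bonded to N4, and N4 carries S3, with a formal plus charge drawn on N4 and a formal minus charge on S3. In `[CH:8]#[C:1]Br` the triple bond C1-C8 has a bromine atom on C1 and a hydrogen atom on C8. The step drawn here, read from left to right, is a 1,3-dipolar cycloaddition of a nitrile sulfide to an alkyne. The three atoms C5, N4 and S3 of the nitrile sulfide form the chain that adds across the two carbons of the alkyne. The ends of the chain meet different alkyne carbons: C5 takes C1, the carbon with the bromine atom, and S3 takes C8, the carbon with the hydrogen atom. Two bonds form, C5-C1 and S3-C8. C5-N4 and C1-C8 are triple bonds as drawn in the reactants and ring bonds in the product. The bond between N4 and S3 stays, as do the bromine atom on C1 and the hydrogen atom on C8, and the benzene ring with its ethyl group is touched by none of these changes. The product `CCc1cccc(-c2nscc2Br)c1` holds a new five-membered ring of one sulfur atom, one nitrogen atom and three carbon atoms, and it carries no formal charge. The benzene ring and the bromine atom stand on neighbouring ring carbons, and the hydrogen-bearing ring carbon is bonded to sulfur. Electronic energies in the gas phase, barriers from the separated molecules; both levels on geometries from B3LYP-D3(BJ)/def2-SVP. Between B3LYP-D3(BJ)/def2-SVP and B3LYP-D3(BJ)/def2-TZVP this step's barrier moves by +2.0 kcal/mol: from 7.2 kcal/mol to 9.2 kcal/mol. Its class, 298 steps computed alike, has a median of +2.4 kcal/mol for that change, with eight of ten from +1.8 kcal/mol to +3.4 kcal/mol: this step lies inside that span. In eight of ten or more of these steps the class's median, added to the barrier at B3LYP-D3(BJ)/def2-SVP, gave the barrier at B3LYP-D3(BJ)/def2-TZVP to within 1.0 kcal/mol: on a next step of the class computed alike allow for that much. For this step too the sum came within the allowance: 9.6 kcal/mol, 0.4 kcal/mol from its barrier at B3LYP-D3(BJ)/def2-TZVP.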